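`CC(C)[C:5]#[N+:8][O-:2].FC(F)(F)[C:6]#[CH:1]>>CC(C)[c:5]1[n:8][o:2][cH:1][c:6]1C(F)(F)F`

`CC(C)[C:5]#[N+:8][O-:2].c1cncc([C:6]#[CH:1])c1>>CC(C)[c:5]1[n:8][o:2][cH:1][c:6]1-c1cccnc1`

Read from left to right, both reactions drawn here are of one class: each is a 1,3-dipolar cycloaddition of a nitrile oxide to an alkyne.

The trifluoromethyl member and the 3-pyridyl member share one partner, the nitrile oxide `CC(C)[C:5]#[N+:8][O-:2]`: an isopropyl group on C5, a triple bond C5-N8, a positive charge on N8 and a negative charge on O2. The other partner in each is a terminal alkyne, with C1 as the end carbon carrying its hydrogen and C6 as the inner carbon. In both reactions two bonds form, C5-C6 and O2-C1, and these close a five-membered ring of C5, N8, O2, C1 and C6. Nothing breaks as drawn: C5-N8 and C6-C1 are triple bonds in the starting materials and double bonds in the ring.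

One group is changed, and it stands on C6, an atom that gains a bond. The trifluoromethyl member has `FC(F)(F)[C:6]#[CH:1]`, with the trifluoromethyl group on C6. The 3-pyridyl member has `c1cncc([C:6]#[CH:1])c1`, with the 3-pyridyl group, a six-membered ring holding one nitrogen, on C6. The products are `CC(C)[c:5]1[n:8][o:2][cH:1][c:6]1C(F)(F)F` and `CC(C)[c:5]1[n:8][o:2][cH:1][c:6]1-c1cccnc1`. In each, C6 stands between C5 and C1, with the isopropyl group and the changed group on neighbouring ring atoms.

Every barrier below is an electronic energy at B3LYP-D3(BJ)/def2-SVP; the two barriers have the same kind of zero: the separated molecules; the energies in both media rest on the geometries optimised in the gas phase; two barriers that lie 1.0 kcal/mol or less apart count as too close to call.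

For the trifluoromethyl member the barrier in the gas phase is 4.7 kcal/mol, for the 3-pyridyl member it is 9.9 kcal/mol: the two lie 5.2 kcal/mol apart, and the trifluoromethyl member has the lower barrier.

In a conductor-like polarizable continuum model of toluene one finds a barrier of 6.4 kcal/mol for the trifluoromethyl member and of 11.3 kcal/mol for the 3-pyridyl member: the trifluoromethyl member has the lower barrier, by 4.9 kcal/mol.

The change from the gas phase to the conductor-like model of toluene moves the trifluoromethyl member's barrier by +1.7 kcal/mol and the 3-pyridyl member's by +1.4 kcal/mol; with its sign, as the 3-pyridyl member's barrier less the trifluoromethyl member's, the gap reads +5.2 kcal/mol and then +4.9 kcal/mol: a move of 0.3 kcal/mol.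

Taking the counted pairs of the class together, 342 pairs of 234 reactions, barriers move by 1.1 kcal/mol in the median, gaps by 0.2 kcal/mol, each taken without its sign; in eight of ten pairs the gap moves by 0.5 kcal/mol at most; of the 180 pairs with a called gap in the gas phase the order is the same in the conductor-like model of toluene for 162, the other way round for none and too close to call for 18; this pair is one of those counted.

As for a further pair of this class, the estimate of the gap in the conductor-like model of toluene is the gap in the gas phase, to within 0.5 kcal/mol in eight cases of ten; a single barrier is another matter: its median move, 1.1 kcal/mol, is at least twice the gap's, 0.2 kcal/mol; none of these numbers says how accurate the continuum model is.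

With 0.3 kcal/mol, the move of this pair's gap lies within the allowance of 0.5 kcal/mol; the trifluoromethyl member has the lower barrier in the gas phase and in the conductor-like model of toluene alike: the order holds.

How often such an estimate holds was counted on some computed cases of the class; for further cases it may hold less often.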